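`FC(F)[C:7](=[CH2:5])[N-:1][N+:3]#[C:8]c1ccccc1`

How far does the barrier of this ring closure move when the group on C7 changes from difluoromethyl to 3-pyridyl? We put both reactions on the board. The difluoromethyl member is `FC(F)[C:7](=[CH2:5])[N-:1][N+:3]#[C:8]c1ccccc1>>FC(F)[C:7]1=[N:1][N:3]=[C:8](c2ccccc2)[CH2:5]1`, and the 3-pyridyl member is `c1ccc([C:8]#[N+:3][N-:1][C:7](c2cccnc2)=[CH2:5])cc1>>c1ccc([C:8]2=[N:3][N:1]=[C:7](c3cccnc3)[CH2:5]2)cc1`.

Let us read the drawing along the chain. Each reactant is open: a phenyl group on C8, C8 triply bonded to N3, N3 bonded to N1, N1 bonded to C7, and C7 doubly bonded to the methylene end C5. N3 carries the formal positive charge and N1 the formal negative one. C8-C5 forms. C7-C5 drops to a single bond, N1-C7 rises to a double bond, and the triple bond C8-N3 ends as a double bond in the drawn product. That product holds a five-membered ring.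

The varied group stands on C7 itself. C7 is an end of both N1-C7 and C7-C5, and it is the neighbour of C5, where the new bond arrives. Nothing else differs between the two reactants.

We have a few questions on the board now. How high is each barrier? At the transition state, how far has C8-C5 come in each member, and what charges do C8 and C5 carry? Where does each step end?

We begin with the convention: energies are given in electronic energy at ωB97M-V/def2-TZVP//B3LYP-D3(BJ)/def2-SVP in the gas phase, unless something else is named, and a barrier is counted from the reactant at its lowest located minimum. For the barrier itself, going from the difluoromethyl member to the 3-pyridyl member lowers the barrier in electronic energy above the reactant at its lowest located minimum at ωB97M-V/def2-TZVP//B3LYP-D3(BJ)/def2-SVP in the gas phase by 1.1 kcal/mol, from 13.9 kcal/mol to 12.8 kcal/mol.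

Now we look at the saddle point of each member. Here the charges are IAO charges and the bond orders are of Wiberg's kind, in the IAO basis, at B3LYP-D3(BJ)/def2-SVP. As for the position along the path, the transition state is early in both members. We keep our eyes on the new bond and its two carbon atoms. The two members are about the same in the share of its change in bond order that C8-C5 has made, the charge on C8 and the charge on C5, all at the transition state.

We turn to the end of the step, the closed ring, and there the reaction energy in electronic energy between the separate, relaxed molecules of the two sides at ωB97M-V/def2-TZVP//B3LYP-D3(BJ)/def2-SVP in the gas phase for the difluoromethyl member, -50.5 kcal/mol, is higher than that for the 3-pyridyl member, -52.4 kcal/mol. Back to the barriers for a closing look: the barrier in electronic energy above the reactant at its lowest located minimum at B3LYP-D3(BJ)/def2-SVP in the gas phase for the 3-pyridyl member, 16.0 kcal/mol, is lower than that for the difluoromethyl member, 18.2 kcal/mol.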